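Here is the step as drawn: `c1(O)cc(c(/[C:8]([O:9][CH2:3][CH:4]=[CH2:1])=[CH:5]\Oc2ccc(F)cc2)cc1C)O>>[CH2:1]([C@@H:5](Oc1ccc(F)cc1)[C:8](c1c(O)cc(c(c1)C)O)=[O:9])[CH:4]=[CH2:3]`. I start with the bonds. C1-C5 has to form. C3-O9 has to break. As drawn, the step is a Claisen rearrangement of an allyl enol ether.

Now I read the atoms in a row: C1, C4, C3, O9, C8, C5. C1 and C5 are the two outer atoms of that row, and C3-O9 is its central bond. I go through the rest of the row. In the reactant C8 is double-bonded to C5, and in the product C8-C5 falls to a single bond. O9-C8 becomes double. On the allyl side, C4-C3 becomes a double bond and C1-C4 turns into a single bond.

What sits on the reacting atoms? C5 carries one hydrogen and an aryloxy oxygen, and the ring on that oxygen bears a fluorine. C8 carries O9 and a second ring, which bears two hydroxy groups and a methyl group. C3 is a methylene joined to O9. C1 is a terminal methylene. C4 sits between them with one hydrogen. In the product C5 is a stereocentre.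

So I have questions for the saddle point. How far apart are C1 and C5 there? How long is C3-O9 there? How much bonding does each changing bond have?

I take the lengths now. In the reactant I have C3-O9 of length 1.44 Å at the path's reactant end. The saddle point has 2.23 Å for C1-C5 and 1.87 Å for C3-O9 in the transition state. In the product I have a C1-C5 separation of 1.53 Å at the end of the path.

Next comes the bonding, and the Wiberg bond orders were computed with GFN2-xTB. The bonds drawn as forming and breaking show C1-C5 with a bond order of 0.31 in the transition state and C3-O9 with a bond order of 0.47. On the enol side I find C8-C5 with a bond order of 1.39 and O9-C8 with a bond order of 1.28. On the allyl side I find C4-C3 with a bond order of 1.36 and C1-C4 with a bond order of 1.55.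

I have the structure of the saddle point. Now I turn to the energy. How high does the barrier lie, and where does the step finish? I fix the convention: values are gas-phase electronic energy, measured from the starting minimum, where nothing else is named. Coordinates and energies were computed with OrbMol v2, a neural network potential. The step has a barrier of 24.6 kcal/mol. For the finish, I write down a -29.3 kcal/mol reaction energy between the minima at either end. The path was traced from one initial conformer. The potential imitates ωB97M-V/def2-TZVPD. To agree with DFT on steps of this kind, the energy of the saddle point was lowered by three tenths of a kcal/mol.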